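`c1ccc2c([C@@]3(Oc4c5c(c([c:4]cc5O3)OC[CH:9]=[CH2:1])ccc4)C=CC2=O)c1`

What does the radical carbon C4 do in this molecule, and what does it cost? Let us read the drawing: `c1ccc2c([C@@]3(Oc4c5c(c([c:4]cc5O3)OC[CH:9]=[CH2:1])ccc4)C=CC2=O)c1>>c1ccc2c(c1)C(C=C[C@@]12Oc2cccc3c2c(c[c:4]2[CH2:1][CH:9]COc23)O1)=O`. C4 is a ring carbon with no substituent, and it bears the unpaired electron. Its neighbouring ring carbon carries the allyloxy group. The oxygen of that group is joined to a methylene group and then to the alkene, with C9 as the inner alkene carbon and C1 as the terminal methylene end. Comparing the two sides, C1-C4 forms and C1-C9 turns into a single bond. In the product the unpaired electron sits on C9. The drawing shows a closure of a six-membered ring by an aryl radical at an allyl group.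

The forecaster reasoned that an aryl radical is very reactive because its unpaired electron sits in an in-plane orbital and gains no delocalization from the ring. It argued that trading the alkene pi bond for a strong carbon-carbon sigma bond would make the step strongly exothermic, so the transition state should be early with a long forming bond. The forecaster judged that attack at an unsubstituted terminal alkene carbon should be easy. It expected the short tether to bend for C1 to reach C4, and that bending should add to an otherwise very small intrinsic barrier. The forecaster assumed that freezing the rotations of the allyl chain would add a little to the free energy.

For the geometry, the calculation yields C1-C4 at 2.33 Å at the transition state, with C1-C9 measuring 1.35 Å in the transition structure. The guess of 2.29 Å for C1-C4 turned out 0.04 Å too short. The alkene carries a C1-C9 separation of 1.32 Å at the reactant end of the path. The new ring then carries C1-C4 at 1.51 Å at the path's product end, with a C1-C9 separation of 1.48 Å at the product end.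

For the energies, the scale is gas-phase free energy (low modes treated after Grimme, 298 K, 1 atm), from the path's first minimum. Both energies and geometries come from a neural network potential, OrbMol v2. The calculation puts this step at a 6.8 kcal/mol barrier. The blind guess of 8.5 kcal/mol for the barrier proved 1.7 kcal/mol too high. For the whole step, the computation shows a reaction energy of -37.2 kcal/mol between the minima at either end. One starting conformer underlies the barrier. The potential imitates ωB97M-V in def2-TZVPD.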